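`CC(C)(c1ccc([N+](=O)[O-])cc1)[C:3]#[CH:2].Cl[B:1](Cl)[Cl:8]`

Start with the groups on the atoms that react. C2 carries one hydrogen, and its neighbour C3 carries a carbon with two methyl groups and a benzene ring; that ring has a nitro group in the para position. B1 carries three chlorines, and you will want to keep your eye on the one labelled Cl8. Here is the step as drawn: `CC(C)(c1ccc([N+](=O)[O-])cc1)[C:3]#[CH:2].Cl[B:1](Cl)[Cl:8]>>CC(C)(c1ccc([N+](=O)[O-])cc1)/[C:3](=[CH:2]/[Cl:8])[B:1](Cl)Cl`. As drawn, from left to right, this step is a haloboration of an alkyne, boron and the halogen adding to one side over four centres.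

What do you have on the left? Two molecules. One is the terminal alkyne `[CH:2]#[C:3]C(C)(C)c1ccc([N+](=O)[O-])cc1`, where C2 and C3 share a triple bond. The other is boron trichloride, `ClB(Cl)Cl`, a boron atom with three neighbours, all of them chlorine. And on the right? One molecule, `CC(C)(/C(=C/Cl)B(Cl)Cl)c1ccc([N+](=O)[O-])cc1`, a chloroalkene that bears boron.

Which bonds are new? Compare the two sides and you find C3-B1 and C2-Cl8. Which bond is gone? B1-Cl8: Cl8 passes from B1 to C2. Now look between the two carbons: C3-C2 is drawn as a triple bond on the left and as a double bond on the right.

What stands on each reacting atom in the product? C3 has three neighbours: C2, B1 and the carbon with the two methyl groups. C2 also has three: C3, Cl8 and its hydrogen. B1 is bonded to C3 and to the two remaining chlorines.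

The geometries come from B3LYP-D3(BJ)/def2-SVP and stay the same at both levels; by reaction energy is meant the difference between the separate, relaxed molecules of the two sides; the energies are electronic, in the gas phase. This step's reaction energy is -8.3 kcal/mol at B3LYP/def2-SVP and -19.4 kcal/mol at B3LYP-D3(BJ)/def2-SVP: a shift of -11.1 kcal/mol. Within the class, over 87 counted steps, the median shift is -7.5 kcal/mol, with eight of ten between -11.0 kcal/mol and -5.2 kcal/mol; this step, one of those counted, lies under that span. For a further step in this class, its reaction energy at B3LYP/def2-SVP less 7.5 kcal/mol stands for the one at B3LYP-D3(BJ)/def2-SVP, give or take 3.5 kcal/mol, as far as that span reaches from the median; that margin is on the change of level alone. For this step the rule yields -8.3 kcal/mol less 7.5 kcal/mol, that is -15.8 kcal/mol, against -19.4 kcal/mol at B3LYP-D3(BJ)/def2-SVP; the two values lie 3.6 kcal/mol apart, outside the margin; if the 7.5 kcal/mol is left out, the gap comes to 11.1 kcal/mol.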